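What sits at the reacting atoms? The drawing answers that: `C=C/[CH:5]=[N+:2](/C)[CH2-:4].C/[CH:8]=[CH:3]/CC#N>>C=C[C@@H:5]1[N:2](C)[CH2:4][C@@H:3](CC#N)[C@@H:8]1C`. In `C=C/[CH:5]=[N+:2](\[CH2-:4])C`, N2 carries a methyl group and the positive formal charge, C4 is a bare methylene end with the negative formal charge, and C5 bears a vinyl group. In `C/[CH:8]=[CH:3]/CC#N`, C8 bears a methyl group and C3 a cyanomethyl group, with the cyano group one saturated carbon away from the double bond. The step drawn here, read from left to right, is a 1,3-dipolar cycloaddition of an azomethine ylide to an alkene. Two bonds form, C5-C8 and C4-C3. The product `C=C[C@H]1[C@@H](C)[C@H](CC#N)CN1C` holds a five-membered ring with nitrogen in it.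

What could one foresee from this alone? With only a methyl group on nitrogen and a bare methylene at C4, the ylide should be very reactive. The vinyl group on C5 should spread the charge and raise the barrier a little. The forecaster judged the alkene a poor partner, since the cyano group should pull only weakly across its saturated carbon. It expected a further cost at both forming bonds from the substituent on each alkene end. The forecaster concluded that the barrier would lie above that for an activated alkene, yet it reasoned that such an ylide would still react readily. And the overall energy? The forecaster reasoned that trading the alkene pi bond and the delocalised ylide for two new carbon-carbon sigma bonds should be strongly downhill. It thought part of that gain would go with the lost conjugation of the vinyl group and with the pressing together of three adjacent ring substituents.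

What has to be known next is the height itself. The setting, unless another is named: electronic energy, ωB97M-V/def2-TZVP//B3LYP-D3(BJ)/def2-SVP, the gas phase, with a barrier measured from the separated molecules. The calculation finds a barrier of 3.5 kcal/mol in electronic energy above the separated molecules at ωB97M-V/def2-TZVP//B3LYP-D3(BJ)/def2-SVP in the gas phase. On the height of the saddle point, the blind forecast of 15.0 kcal/mol for the barrier in electronic energy above the separated molecules at ωB97M-V/def2-TZVP//B3LYP-D3(BJ)/def2-SVP in the gas phase turned out 11.5 kcal/mol too high.

Is a bare electronic number the quantity wanted? Zero-point energy brings a barrier of 5.4 kcal/mol in electronic energy with zero-point energy above the separated molecules at ωB97M-V/def2-TZVP//B3LYP-D3(BJ)/def2-SVP in the gas phase. The enthalpy of activation is the difference in heat content between the transition state and its starting point, with zero-point and thermal vibrational energy included. For this step that means a barrier of 4.6 kcal/mol in enthalpy above the separated molecules at ωB97M-V/def2-TZVP//B3LYP-D3(BJ)/def2-SVP in the gas phase. Free energy comes next, with a barrier of 18.7 kcal/mol in free energy (harmonic, 1 atm) above the separated molecules at ωB97M-V/def2-TZVP//B3LYP-D3(BJ)/def2-SVP in the gas phase. The low modes after Grimme give a barrier of 19.4 kcal/mol in free energy (low modes after Grimme, 1 atm) above the separated molecules at ωB97M-V/def2-TZVP//B3LYP-D3(BJ)/def2-SVP in the gas phase. A change of standard state leaves a barrier of 17.5 kcal/mol in free energy (low modes after Grimme, 1 M) above the separated molecules at ωB97M-V/def2-TZVP//B3LYP-D3(BJ)/def2-SVP in the gas phase.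

Does the count have to start from the separated molecules? The two partners also form a complex, and a count can begin there. Counted from the complex, the saddle point carries a barrier of 10.8 kcal/mol in electronic energy above the complex of the two partners at ωB97M-V/def2-TZVP//B3LYP-D3(BJ)/def2-SVP in the gas phase. In free energy, the same zero yields a barrier of 13.7 kcal/mol in free energy (low modes after Grimme, 1 M) above the complex of the two partners at ωB97M-V/def2-TZVP//B3LYP-D3(BJ)/def2-SVP in the gas phase.

Where does the step lead? The path has a reaction energy that comes to -60.0 kcal/mol in electronic energy between the minima at the two ends of the path at ωB97M-V/def2-TZVP//B3LYP-D3(BJ)/def2-SVP in the gas phase. The geometry level gives a reaction energy that comes to -50.2 kcal/mol in electronic energy between the minima at the two ends of the path at B3LYP-D3(BJ)/def2-SVP in the gas phase. The step shows a reaction energy that comes to -67.3 kcal/mol in electronic energy between the separate, relaxed molecules of the two sides at ωB97M-V/def2-TZVP//B3LYP-D3(BJ)/def2-SVP in the gas phase. The blind forecast of -42.0 kcal/mol for the reaction energy in electronic energy between the separate, relaxed molecules of the two sides at ωB97M-V/def2-TZVP//B3LYP-D3(BJ)/def2-SVP in the gas phase turned out 25.3 kcal/mol too high.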